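`[Pd+:2]([c:6]1nccc(C)c1NC(c1ccccn1)=O)(<-[OH:1][B-:3](O)([c:4]1sccc1)O)<-[P:5](c1c(cccc1)-c1ccccc1)(C(C)(C)C)C(C)(C)C`

Pd2-C4 is the bond to make here and C4-B3 is the bond to break, and this is the whole step: `[Pd+:2]([c:6]1nccc(C)c1NC(c1ccccn1)=O)(<-[OH:1][B-:3](O)([c:4]1sccc1)O)<-[P:5](c1c(cccc1)-c1ccccc1)(C(C)(C)C)C(C)(C)C>>[Pd:2](<-[P:5](C(C)(C)C)(C(C)(C)C)c1ccccc1-c1ccccc1)([c:4]1sccc1)([c:6]1nccc(C)c1NC(=O)c1ncccc1)<-[OH:1][B:3](O)O`

Behind both geometries and energies stands a neural network potential, OrbMol v2.

Reading the drawing from the metal outward, Pd2 holds C6, a pyridine carbon next to the ring nitrogen. The neighbouring ring carbon bears an amide nitrogen, whose carbonyl leads on to another pyridine ring, and the next carbon along bears a methyl group. Pd2 carries biphenylyl di-tert-butylphosphine through P5. Pd2 also holds O1, a hydroxy oxygen on B3, and B3 carries further hydroxy groups plus a thiophene ring, with C4 as the ring carbon next to sulfur. At the start C4 is bound to B3 and already reaches the fourth site on Pd2. The thiophene ring is the group that travels, and everything else stays on its own atom.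

The step is a transmetalation from a bound boronate.

The drawing leaves a few things open. How far has the carbon travelled at the top of the barrier? How do the atoms around palladium arrange themselves there? Does O1 stay on the metal, and what does the phosphine do? How much energy does the crossing cost?

Take the travelling carbon first. Pd2-C4 passes from 2.35 Å through 2.15 Å at the top of the barrier to 2.04 Å. In the starting form C4-B3 is 1.65 Å, at the top of the barrier 1.97 Å. At the top of the barrier the four atoms on Pd2 pair off, C4 across from P5 and O1 across from C6. On the oxygen link, Pd2-O1 moves from 2.14 Å in the starting form to 2.17 Å at the top of the barrier. Pd2-P5 goes from 2.34 Å through 2.37 Å at the top of the barrier to 2.47 Å.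

Now boron, drawn as a negatively charged boronate at the start and as a neutral centre at the end. In the starting form B3-O1 is 1.53 Å, at the top of the barrier 1.46 Å, in the final form 1.39 Å. The total of the angles between the oxygens at B3 goes from 331° in the starting form to 342° at the top of the barrier and to 360° in the final form.

The potential was built to copy ωB97M-V with def2-TZVPD.

The bond Pd2-C4 is completed, and C4-B3 is lost. Pd2 ends up holding P5, C4, C6 and O1, and B3 keeps only its oxygens.

The scale is gas-phase electronic energy, from the first minimum.

The step crosses an 8.4 kcal/mol barrier.

The path was traced from a single initial conformer.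

The final form faces a return barrier of 14.5 kcal/mol. Counted from the start, the final form is 6.1 kcal/mol lower.

The earlier and later steps of the cycle were not calculated.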